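Which bonds have to be made and broken between the labelled atoms of `COC(=O)c1ccc([C:9]#[N+:5][CH-:8][C:6](C)=[CH2:4])cc1>>COC(=O)c1ccc([C:9]2=[N:5][CH:8]=[C:6](C)[CH2:4]2)cc1`?

As drawn, from left to right, this step is a 1,5-electrocyclisation of a C-vinyl nitrile ylide.

One bond has to be made: C9-C4, which joins the two ends of a chain. The drawing breaks no bond outright, and no atom leaves its partner.

What is the molecule on the left? It is an open chain of five atoms, C9, N5, C8, C6 and C4. C9 is triply bonded to N5, which bears a formal positive charge. N5 is singly bonded to C8, which bears one hydrogen and a formal negative charge. C8 is singly bonded to C6, and C6 is doubly bonded to C4, a methylene end.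

What is the molecule on the right? It is a neutral five-membered ring of one nitrogen and four carbons, closed by the new bond C9-C4. Neither N5 nor C8 bears a formal charge here.

Which bonds are drawn with a new order? C9-N5 is a triple bond on the left and a double bond on the right. C8-C6 rises to a double bond. C6-C4 drops to a single bond.

What sits at the reacting atoms? C9 carries a benzene ring, and the position opposite C9 on that ring holds a methyl ester group. C6 carries a methyl group.

Reaction energies are differences between the reactant and the product, each at its lowest located minimum; the two levels differ in how the energy is computed, not in the structures: the geometries are those of B3LYP-D3(BJ)/def2-SVP; the comparison is of electronic energies in the gas phase. This step's reaction energy reads -43.3 kcal/mol at B3LYP-D3(BJ)/def2-SVP and -51.0 kcal/mol at ωB97M-V/def2-TZVP: a shift of -7.7 kcal/mol. Within the class, over 99 counted steps, the median shift is -8.9 kcal/mol, with eight of ten between -9.8 kcal/mol and -7.5 kcal/mol; this step is among those counted and lies inside that span. For a further step in this class, the class's rule gives that step's reaction energy at ωB97M-V/def2-TZVP as the one at B3LYP-D3(BJ)/def2-SVP less 8.9 kcal/mol, with a margin of 1.4 kcal/mol (how far that span reaches from its median); the margin is on the shift between the two levels alone, not on how accurate either level is. Applied to this step, the rule turns -43.3 kcal/mol into -52.2 kcal/mol (less 8.9 kcal/mol); the value computed at ωB97M-V/def2-TZVP is -51.0 kcal/mol, 1.2 kcal/mol away, inside the margin.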